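Bonds to make and break in `CCOC(=O)[c:6]1[cH:5]cc[c:11]([O:9][CH2:1][CH:7]=[CH2:10])[cH:3]1>>CCOC(=O)[C:6]1=[CH:5]C=C[C:11](=[O:9])[C@H:3]1[CH2:10][CH:7]=[CH2:1]`: C3-C10 forms, O9-C1 breaks. That is one new carbon-carbon bond and one lost carbon-oxygen bond; the rest is changes of order.

Start with the chain. In `[CH2:10]=[CH:7][CH2:1][O:9][c:11]1cc[cH:5][c:6](C(=O)OCC)[cH:3]1` O9 is bonded to the ring carbon C11 and carries the allyl chain through C1, then C7, then the terminal C10. Watch the ends of that chain. C10, the terminal carbon of the allyl double bond, is the one that ends up on the ring, and C1, the carbon that held oxygen, ends up as the terminal methylene of a new double bond. So the allyl unit is attached by its opposite end in `[CH2:1]=[CH:7][CH2:10][C@@H:3]1[C:11](=[O:9])C=C[CH:5]=[C:6]1C(=O)OCC`. C1-C7 rises to a double bond, and C7-C10 drops to a single bond.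

Now the ring. Two ring neighbours of C11 carry hydrogen: C3 and an unlabelled carbon. The drawn product uses C3, which lies between C11 and C6, and C6 bears the ethyl ester group. C3 keeps its hydrogen and takes on C10, so it ends as a stereocentre with four single bonds. The benzene ring is gone, although all six ring carbons stay in place. C3-C11 drops to a single bond, and C6-C3 drops to a single bond. C11-O9 rises to a double bond: the ether oxygen is now a ketone oxygen. C5-C6 rises to a double bond, and the two unlabelled ring carbons end up joined by a double bond of their own, between C5 and C11. The product is a dienone with the ester group on C6.

At the saddle point O9, C1, C7, C10, C3 and C11 form a six-membered ring with a boat shape, and C5-C6 and C6-C3 lie outside that ring.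

No structure was relaxed in a solvent: each number there rests on single points at the gas-phase geometries and is set against the gas phase; energies are electronic, at B3LYP-D3(BJ)/def2-SVP, the barrier counted from the minimum at the reactant end of the path; 0.5 kcal/mol or less counts as about the same. For this step the calculation finds a barrier of 36.5 kcal/mol in the gas phase. With the conductor-like model, acetonitrile lowers the barrier by 1.5 kcal/mol; toluene lowers it by 0.8 kcal/mol. With SMD, acetonitrile lowers the barrier by 1.0 kcal/mol; toluene lowers it by 0.5 kcal/mol: the second counts as about the same as in the gas phase. Which of the two continuum models is used, the conductor-like one or SMD, moves the barrier by no more than 0.5 kcal/mol for either solvent. By charge is meant the IAO charge. The labelled atoms are C1, C7 and C10 of the allyl chain, the oxygen O9, and the ring carbons C3, C5, C6 and C11; at them C3-C10 forms, O9-C1 breaks, C11-O9 rises to a double bond, C1-C7 rises to a double bond, C5-C6 rises to a double bond, C3-C11 drops to a single bond, C7-C10 drops to a single bond and C6-C3 drops to a single bond. Signs aside, the labelled atoms bear 0.20 e more charge at the transition state than at the reactant end of the path. Take 100 steps computed alike whose labelled atoms bear over 0.10 e more charge, signs aside, at the transition state: acetonitrile in the conductor-like model lowers the barrier in 64 of them, leaves it about the same in 20 and raises it in 16; this step is among the 64 with the lower barrier; in SMD acetonitrile lowers this step's barrier.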